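One bond has to be made and one broken in `[C@H]1(CC[N:2](C1)CCCCNC(Nc1cc(F)c(cc1)F)=O)Oc1ccc(cc1)F.[CH3:8][Br:7]>>O=C(NCCCC[N@+:2]1([CH3:8])CC[C@@H](Oc2ccc(F)cc2)C1)Nc1ccc(F)c(F)c1.[Br-:7]`: N2-C8 forms and C8-Br7 breaks. The substrate holds a five-membered ring with one nitrogen in it. That nitrogen is N2, which also carries the four-carbon chain ending in the urea group. In the reactant N2 has three carbon neighbours; in the product it has four and bears a formal positive charge. C8 is the methyl carbon of the bromomethane, and Br7 appears in the product as bromide with a formal negative charge. The aryl ether, the urea group and the two fluorinated rings stand unchanged on both sides. In kind, the step is a displacement of halide from an alkyl halide by a tertiary amine.

How high is the barrier of this step? What becomes of the number when the kind of energy changes, and from where is it counted? For the numbers that come next, barriers count from the separate molecules, in gas-phase electronic energy, except where stated. Both geometries and energies were obtained with a neural network potential named OrbMol v2. On this convention the step faces a 25.3 kcal/mol barrier, in electronic energy, above the isolated molecules. The path was traced from a single starting conformer.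

Bare electronic energy contains no vibrational term, and free energy does. The treatment of low modes after Grimme gives each vibration an entropy between that of a harmonic oscillator and that of a free rotor, the softer the vibration the closer to the rotor, while zero-point energy and enthalpy stay harmonic. With these terms included, the step faces a 38.1 kcal/mol barrier, in free energy (Grimme's treatment of low modes, 1 atm and 298 K), above the separated molecules. Free energy in place of electronic energy raises the barrier counted from the separate molecules by 12.8 kcal/mol.

From where, then, is the barrier counted? Two partners offer two zeros, and only one has appeared until now. Against the other, the same saddle point carries a 24.6 kcal/mol barrier, in electronic energy, above the two partners' complex. The barrier in electronic energy counted from the complex of both partners and that counted from the separate molecules lie 0.7 kcal/mol apart, which counts as about the same. Turning back to free energy, the same zero gives a 26.0 kcal/mol barrier, in free energy, above the partners' complex. The potential imitates ωB97M-V in def2-TZVPD.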